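What could the forecaster see? It saw the drawn structures, the bonds that change, the level and the medium. It saw no number from the calculation. I start in the same place, with the step as drawn: `[H]/N=[C:7](/[C:4](C)=[C:9](/C)O)[CH2:6]O>>C[C:9](O)([C:4](C)=[C:7]=N)[CH2:6]O`.

I read the left side first. C7 carries the imine nitrogen and the hydroxymethyl carbon C6. C7 is also joined to C4, and C4 is double-bonded to C9. C4 bears a methyl group. C9 bears a methyl group and a hydroxyl group.

Now the right side. C9 bears its methyl group, its hydroxyl group, C6 and C4. C4, C7 and the nitrogen form a cumulated unit. So I commit to the bookkeeping. C6-C7 breaks. C6-C9 forms. C7-C4 rises to a double bond. C9-C4 drops to a single bond. No hydrogen moves.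

Next comes the forecaster's line of thought, before any number. The forecaster pictured C6 sliding across the three-carbon array with both partial bonds in place at once. The forecaster judged this kind of thermal shift to be intrinsically difficult. It reasoned that orbitals would disfavour a suprafacial route with retention, and it argued that a three-carbon chain would rule out an antarafacial route. The forecaster concluded that C6 would be only weakly held by both C7 and C9. It reasoned that the cumulated unit and the quaternary carbon would leave the product above the reactant. The forecaster inferred a late transition state from this. The forecaster argued that this lateness would raise the barrier further. C6 should sit roughly symmetrically between C7 and C9. The forecaster expected C6-C7 to be slightly longer than C6-C9 on account of that lateness.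

That is the whole forecast. I turn to the calculation and take one item at a time.

I fix the terms before I use them. What follows is electronic energy at ωB97M-V/def2-TZVP on geometries from B3LYP-D3(BJ)/def2-SVP in the gas phase wherever nothing else is named, with each barrier counted from the minimum at the reactant end of the path. Charges are IAO charges and bond orders are Wiberg bond orders in the IAO basis, at B3LYP-D3(BJ)/def2-SVP.

I begin with the saddle point itself. At the transition state the reacting atoms C6, C7, C4 and C9 form a ring of four atoms. The structure has a single imaginary frequency of 636i cm-1. That mode stretches both bonds to C6: C6-C9 makes up 54% of the stretching of the two forming and breaking bonds in the imaginary mode, and C6-C7 makes up 46% of the stretching of the two forming and breaking bonds in the imaginary mode.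

How high is the climb? The calculation gives a 90.2 kcal/mol barrier in electronic energy above the minimum at the reactant end of the path at ωB97M-V/def2-TZVP//B3LYP-D3(BJ)/def2-SVP in the gas phase. The blind forecast of 55.0 kcal/mol for the barrier in electronic energy above the minimum at the reactant end of the path at ωB97M-V/def2-TZVP//B3LYP-D3(BJ)/def2-SVP in the gas phase was 35.2 kcal/mol too low.

What separates the two ends? The step comes with a reaction energy in electronic energy between the minima at the two ends of the path at ωB97M-V/def2-TZVP//B3LYP-D3(BJ)/def2-SVP in the gas phase that comes to 6.6 kcal/mol.

I go to the geometry now, with the breaking bond. For C6-C7 the optimised structures have a C6-C7 distance of 1.54 Å at the reactant end of the path and a C6-C7 distance of 2.18 Å at the transition state. The forecast of 2.25 Å for C6-C7 was 0.07 Å too long, which counts as a hit.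

Then the forming bond. For C6-C9 the path has a C6-C9 distance of 1.54 Å at the product end of the path and a C6-C9 distance of 2.43 Å at the transition state. The forecast of 2.15 Å for C6-C9 was 0.28 Å too short. Side by side, C6-C9 at the transition state, 2.43 Å, is longer than C6-C7, 2.18 Å. The forecast that C6-C7 would be the longer of the two does not hold.

Lengths alone leave me short of the electrons, so I check the bond orders. The two bonds to C6 show a C6-C7 bond order of 0.39 at the transition state and a C6-C9 bond order of 0.30. The carbon framework shows a C7-C4 bond order of 1.47 and a C9-C4 bond order of 1.19.

I check the charges too, each atom at both points. C6 carries -0.05 e on C6 at the reactant end of the path and -0.17 e on C6 at the transition state. C7 carries 0.14 e on C7 at the reactant end of the path and 0.16 e on C7 at the transition state. C9 carries 0.21 e on C9 at the reactant end of the path and 0.31 e on C9 at the transition state.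

How far has each bond come? C6-C7 has covered 60% of the way to its product bond order. C6-C9 has covered 31% of the way to its product bond order. At the transition state, C6-C7 is further along than C6-C9. Along the path the bonds change in one stage. On average the two forming and breaking bonds stand at 46% of their change in bond order at the transition state.

One item remains, the position of the saddle point on the path. The blind forecast that the transition state would be late does not hold: the saddle point is central.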